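`C[C:6](C)([C:9]#[CH:5])[O:4][S@@:2](=O)Cc1ccccc1`

Right, everyone, look at the left-hand structure with me. C6 carries two methyl groups, and it is bonded to O4 and to C9. C9 is the inner carbon of a triple bond, and C5 is its outer end, with one hydrogen on it. O4 leads on to S2, and S2 carries a second oxygen, drawn double, and a benzyl group. So the sulfur stands two bonds from C6, and the alkyne end stands two bonds from C6 on the other side.

Here is the step as drawn: `C[C:6](C)([C:9]#[CH:5])[O:4][S@@:2](=O)Cc1ccccc1>>C[C:6](C)=[C:9]=[CH:5][S:2](=O)(Cc1ccccc1)=[O:4]`

The step drawn here, read from left to right, is a [2,3] rearrangement of a propargyl sulfinate to an allenyl sulfone.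

Which bonds must change? Compare the two sides and you can say it yourself. C5-S2 forms and C6-O4 breaks. C9-C6 rises to a double bond, O4-S2 gains double-bond character, and C5-C9 is drawn triple on the left and double on the right. At the saddle point the reacting atoms form a ring of five atoms.

Where does that saddle point come from? It and the minima on both sides were optimised at B3LYP-D3(BJ)/def2-SVP, and every other level you meet today is a single point on those geometries. That leaves you three open questions. How high is the barrier? What does each of the other levels give for it? And how far does each stand from the reference?

Here the level is B3LYP-D3(BJ)/def2-SVP in the gas phase, energies are told in electronic energy and a barrier is measured from the reactant at its lowest located minimum, save where something else is named.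

Take the reference first: the step from the sulfinate to the sulfone has to pass a barrier that comes to 29.2 kcal/mol above the reactant at its lowest located minimum, in electronic energy at B3LYP-D3(BJ)/def2-SVP in the gas phase. The first single point brings a barrier that comes to 30.7 kcal/mol above the reactant at its lowest located minimum, in electronic energy at B3LYP/def2-SVP//B3LYP-D3(BJ)/def2-SVP in the gas phase. Next in line stands a barrier that comes to 26.6 kcal/mol above the reactant at its lowest located minimum, in electronic energy at B3LYP-D3(BJ)/6-31G(d)//B3LYP-D3(BJ)/def2-SVP in the gas phase. Then comes a barrier that comes to 32.5 kcal/mol above the reactant at its lowest located minimum, in electronic energy at M06-2X/def2-TZVP//B3LYP-D3(BJ)/def2-SVP in the gas phase. The list closes with a barrier that comes to 35.3 kcal/mol above the reactant at its lowest located minimum, in electronic energy at ωB97X-D/def2-SVP//B3LYP-D3(BJ)/def2-SVP in the gas phase.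

Now what about the two ends of the path? Start again from the reference, where the step carries a reaction energy that comes to -3.6 kcal/mol between the reactant and the product, each at its lowest located minimum, in electronic energy at B3LYP-D3(BJ)/def2-SVP in the gas phase. The next two single points add a reaction energy that comes to -3.3 kcal/mol between the reactant and the product, each at its lowest located minimum, in electronic energy at B3LYP/def2-SVP//B3LYP-D3(BJ)/def2-SVP in the gas phase and a reaction energy that comes to -9.2 kcal/mol between the reactant and the product, each at its lowest located minimum, in electronic energy at B3LYP-D3(BJ)/6-31G(d)//B3LYP-D3(BJ)/def2-SVP in the gas phase. Last come a reaction energy that comes to -12.2 kcal/mol between the reactant and the product, each at its lowest located minimum, in electronic energy at M06-2X/def2-TZVP//B3LYP-D3(BJ)/def2-SVP in the gas phase and a reaction energy that comes to -4.8 kcal/mol between the reactant and the product, each at its lowest located minimum, in electronic energy at ωB97X-D/def2-SVP//B3LYP-D3(BJ)/def2-SVP in the gas phase.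

So how far does each barrier stand from the reference? Go through the levels in the same order as before. To begin with, with B3LYP-D3(BJ)/def2-SVP as the reference, B3LYP/def2-SVP//B3LYP-D3(BJ)/def2-SVP gives a barrier, counted from the reactant at its lowest located minimum, that is 1.5 kcal/mol higher, in electronic energy in the gas phase. Second in the row, with B3LYP-D3(BJ)/def2-SVP as the reference, B3LYP-D3(BJ)/6-31G(d)//B3LYP-D3(BJ)/def2-SVP gives a barrier, counted from the reactant at its lowest located minimum, that is 2.6 kcal/mol lower, in electronic energy in the gas phase. Third, with B3LYP-D3(BJ)/def2-SVP as the reference, M06-2X/def2-TZVP//B3LYP-D3(BJ)/def2-SVP gives a barrier, counted from the reactant at its lowest located minimum, that is 3.3 kcal/mol higher, in electronic energy in the gas phase. And to close the row, with B3LYP-D3(BJ)/def2-SVP as the reference, ωB97X-D/def2-SVP//B3LYP-D3(BJ)/def2-SVP gives a barrier, counted from the reactant at its lowest located minimum, that is 6.1 kcal/mol higher, in electronic energy in the gas phase.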